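Take the step `COc1cc2cc(/C=C3\SC(=S)NC3=O)[c:3]([I:2])nc2cc1OC.[Cu:4]<-1(<-[n]2c(cccc2)-c2[n]1cccc2)[N:1]1CCCC1=O>>[Cu:4]<-1([c:3]2nc3cc(c(cc3cc2/C=C2\SC(NC2=O)=S)OC)OC)([I:2])(<-[n]2ccccc2-c2[n]1cccc2)[N:1]1C(CCC1)=O`: in the drawing Cu4-C3 and Cu4-I2 form while C3-I2 breaks. The step is the cleavage of an aryl-halogen bond at a neutral copper complex, an oxidative addition. An exam answer now reads the metal and its neighbours off the drawing. At the start Cu4 bears bipyridine and a deprotonated pyrrolidinone. The bipyridine attaches through its ring nitrogens, and N1 is the ring nitrogen of the pyrrolidinone, next to the carbonyl carbon of that lactam. These ligands appear unchanged on Cu4 in the final drawing, where C3 and I2 join them at the metal. The energies and geometries were taken from OrbMol v2, a neural network potential. The partner is a quinoline. C3 is the ring carbon next to the quinoline nitrogen, and it carries I2. The ring carbon beside C3 holds a rhodanine group through a methine link, and the benzene ring of the quinoline carries methoxy groups. These outer groups keep their bonds throughout; the moving atoms are C3, I2 and Cu4, with N1 and the bipyridine nitrogens as neighbours on the metal.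

The drawing leaves several matters open. Do the partners begin as one unit, or as free molecules? The two drawn molecules make up a single complex at the start. Does the carbon-iodine bond already touch the metal there? The aryl halide is not yet bound to Cu4 at the start, and its approach is part of the climb. What spin does the copper complex carry? The complex was computed as a singlet at all three points. How far does the carbon-iodine bond stretch along the way? C3-I2 passes from 2.11 Å through 2.36 Å at the top of the barrier to 3.01 Å. How far have the new bonds formed by then? Cu4-C3 is 2.10 Å at the top of the barrier and 1.90 Å in the final form. Cu4-I2 is 2.57 Å at the top of the barrier and 2.50 Å in the final form. What do the angles at the metal do? At the top of the barrier the angle C3-Cu4-I2 is 60°, in the final form 85°. The angle N1-Cu4-C3 runs from 92° at the top of the barrier to 84° in the final form. And how does the lactam nitrogen hold on? At the top of the barrier Cu4-N1 is 1.97 Å, in the final form 1.92 Å.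

The energies remain. OrbMol v2 aims to copy ωB97M-V/def2-TZVPD; a small network trained at that level on like steps corrected its electronic energies. Zero-point energy is left out of the electronic energies. Barriers are counted from the first minimum, as gas-phase electronic energy. This step has a 21.3 kcal/mol barrier. Just one starting conformer and arrangement of the partners was followed. Counted from the start, the final form is 16.5 kcal/mol higher. The final form faces a barrier of 4.8 kcal/mol for the way back. The remaining steps of the cycle were not computed.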